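In `COC(=O)[N-:1][N+:8](C)=[CH2:7].CC[C:4]#[C:9]C>>CC[C:4]1=[C:9](C)[N:1](C(=O)OC)[N:8](C)[CH2:7]1`, two bonds have to be made, C7-C4 and N1-C9, and no pair of bonded atoms comes apart. One partner is an open chain of three reacting atoms, C7, N8 and N1. C7 is a methylene end, double-bonded to N8. N8 carries a positive formal charge and a methyl group. N1, bonded to N8, carries a negative formal charge and a methoxycarbonyl group. The other partner is an open-chain hydrocarbon with a carbon-carbon triple bond between C4 and C9. C4 bears an ethyl group and C9 a methyl group, so the two ends of the triple bond carry different groups. As the new bonds close, C7-N8 drops to a single bond, and C4-C9 goes from a triple to a double bond. The product contains a new five-membered ring with two adjacent nitrogen atoms. C4 and C9 are now the two ends of the double bond in that ring, and N1 and N8 are neutral ring atoms with three single bonds each.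

The numbers of 30 reactions of our own computing, each, as drawn, a 1,3-dipolar cycloaddition of an azomethine imine to an alkyne, stand together on a card (a summary in numbers, counted over reactions of one class) of this reaction's class; all of them pair an azomethine imine with ethyne or a disubstituted alkyne. The level is ωB97M-V/def2-TZVP//B3LYP-D3(BJ)/def2-SVP in the gas phase, the energies are electronic, and a barrier counts from the separated molecules. Half of the card's barriers lie under 11.4 kcal/mol, half over it; the middle eight tenths reach from 8.5 kcal/mol to 13.8 kcal/mol. The card's test on itself: each member is left out in turn and given the median of the others; the mean absolute error is 1.9 kcal/mol, and 53% of the estimates lie within two kcal/mol. For this reaction, left out of the count, the card says 11.5 kcal/mol. This reaction's calculated barrier is 8.4 kcal/mol. Of the card's barriers eight in ten fill a range, and this one lies at its lower edge, within 0.1 kcal/mol of that end. The estimate came out 3.1 kcal/mol too high, a miss larger than the card's mean error of 1.9 kcal/mol. At the saddle point, C7-C4: between 2.11 Å and 2.28 Å in eight of ten of the card's reactions, 2.17 Å by the card's estimate, 2.19 Å in the calculation; N1-C9: between 2.30 Å and 2.55 Å in eight of ten of the card's reactions, 2.39 Å by the card's estimate, 2.40 Å in the calculation.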